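`CC/[N:5]=[C:9](\C)[O:2][C:1](=O)c1cccc(C#N)c1`

What happens to the barrier and the transition state of the acyl transfer from O2 to N5 when the 3-cyanophenyl ring on C1 is exchanged for a 2-chlorophenyl ring?

As drawn, `CC/[N:5]=[C:9](\C)[O:2][C:1](=O)c1cccc(C#N)c1` and `CC/[N:5]=[C:9](\C)[O:2][C:1](=O)c1ccccc1Cl` both have a carbonyl carbon C1 that carries the aryl ring and is bonded to O2; O2 is bonded to C9, which bears a methyl group and a double bond to N5, and N5 bears an ethyl group. N5-C1 forms, O2-C1 breaks, C9-O2 rises to a double bond and C9-N5 drops to a single bond. The products are `CC[N:5]([C:9](C)=[O:2])[C:1](=O)c1cccc(C#N)c1` and `CC[N:5]([C:9](C)=[O:2])[C:1](=O)c1ccccc1Cl`. The change sits on the ring attached to C1, an atom that gains one bond and loses another. The cyano group stands meta to that attachment, and the chlorine stands ortho, on the ring carbon next to it.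

The forecaster reasoned that the meta cyano group would pull electron density out of the ring and leave C1 more electron-poor. It expected the ortho chlorine to withdraw as well, but it thought the chlorine would also sit close to the incoming N5 and to the oxygens around C1. The forecaster judged that lone-pair repulsion in the compact transition state would outweigh the inductive help of the chlorine. The forecaster concluded that the 3-cyanophenyl member would have the lower barrier, and it guessed a gap between the two.

Unless the sentence names something else, read every energy as electronic energy at ωB97M-V/def2-TZVP on geometries from B3LYP-D3(BJ)/def2-SVP in the gas phase and every barrier as measured from the reactant at its lowest located minimum. The blind forecast that the 3-cyanophenyl member would have the lower barrier does not hold: the barrier in electronic energy above the reactant at its lowest located minimum at ωB97M-V/def2-TZVP//B3LYP-D3(BJ)/def2-SVP in the gas phase for the 2-chlorophenyl member, 17.9 kcal/mol, is lower than that for the 3-cyanophenyl member, 20.8 kcal/mol. As for the size of the gap, the blind forecast of 1.5 kcal/mol for the gap by which the 3-cyanophenyl member would lie below the other, both barriers taken in electronic energy above the reactant at its lowest located minimum at ωB97M-V/def2-TZVP//B3LYP-D3(BJ)/def2-SVP in the gas phase, came out 4.4 kcal/mol too large. In the calculation, the barrier in electronic energy above the reactant at its lowest located minimum at ωB97M-V/def2-TZVP//B3LYP-D3(BJ)/def2-SVP in the gas phase of the 3-cyanophenyl member lies 2.9 kcal/mol above that of the 2-chlorophenyl member.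

The transition states come next, starting at the atom that carries the ring. The forming bond stands in the optimised structures with N5-C1 at 1.83 Å at the transition state of the 3-cyanophenyl member beside N5-C1 at 1.86 Å at the transition state of the 2-chlorophenyl member. The bond orders are of Wiberg's kind, in the IAO basis, at B3LYP-D3(BJ)/def2-SVP. On the breaking bond and the progress of both bonds, the two members are about the same in the O2-C1 distance and the mean share of their change in bond order that the two forming and breaking bonds have made, all at the transition state. Inside the 3-cyanophenyl member, O2-C1 and N5-C1 are about equally far along at the transition state of the 3-cyanophenyl member. On evenness, the synchronicity at the transition state of the 3-cyanophenyl member, 0.99, is larger than that at the transition state of the 2-chlorophenyl member, 0.93. Along the path, the transition state is central in both members.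

At the product end of the step, the reaction energy in electronic energy between the reactant and the product, each at its lowest located minimum at ωB97M-V/def2-TZVP//B3LYP-D3(BJ)/def2-SVP in the gas phase for the 3-cyanophenyl member, -13.2 kcal/mol, is higher than that for the 2-chlorophenyl member, -17.8 kcal/mol. Finally, the barrier in electronic energy above the reactant at its lowest located minimum at B3LYP-D3(BJ)/def2-SVP in the gas phase for the 3-cyanophenyl member, 20.0 kcal/mol, is higher than that for the 2-chlorophenyl member, 16.4 kcal/mol.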